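Trust the drawing first, and nothing else: `C[N+:4](=[CH2:2])[C-:7](C(F)(F)F)[C:8](CC#N)=[O:5]>>C[N:4]1[CH2:2][O:5][C:8](CC#N)=[C:7]1C(F)(F)F`. N4 carries a methyl group and the formal positive charge, and it is doubly bonded to the methylene carbon C2. C7, bonded to N4, carries the formal negative charge and the trifluoromethyl group. C8, bonded to C7, carries a cyanomethyl group and is doubly bonded to O5. So C2 and O5 are the two ends of the chain C2, N4, C7, C8, O5.

As drawn, from left to right, this step is a ring closure of an acyl azomethine ylide to a 4-oxazoline.

The product as drawn holds a five-membered ring, with the methyl group still on its nitrogen and the formal charges gone. C2-O5 is the new bond. In the drawing, N4-C2 drops to a single bond, C8-O5 drops to a single bond, and C7-C8 rises to a double bond. C8 keeps the cyanomethyl group and C7 keeps the trifluoromethyl group. The drawing stops at which bonds change. How high the path climbs and where its transition state lies must come from the calculation.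

Before any figure, the terms: the level is B3LYP-D3(BJ)/def2-SVP in the gas phase, the energies are given in electronic energy and a barrier is counted from the minimum at the reactant end of the path, unless something else is named. One term more: the bond orders are of Wiberg's kind, in the IAO basis. Along the path the bonds change in one stage.

Where, then, does the transition state lie? The transition state is reached at 46% of the stretch of the path in which the bonds change. And how long is C2-O5 at that spot, and what is its bond order? 46% of the way along the stretch of the path in which the bonds change, the electronic energy at B3LYP-D3(BJ)/def2-SVP in the gas phase lies 5.9 kcal/mol above the minimum at the reactant end of the path; C2-O5 measures 2.01 Å (bond order 0.38).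

How high is the barrier, then? The climb comes out as a barrier that comes to 5.9 kcal/mol in electronic energy above the minimum at the reactant end of the path at B3LYP-D3(BJ)/def2-SVP in the gas phase; beside it stands a barrier that comes to 3.2 kcal/mol in electronic energy above the minimum at the reactant end of the path at ωB97M-V/def2-TZVP//B3LYP-D3(BJ)/def2-SVP in the gas phase.

Back to the atoms, C2 and O5. How far along its own change in bond order has C2-O5 come at the transition state? At the transition state the forming bond stands at 34% of its change in bond order; under 40% counts as early and over 60% as late, so it is early; the per cent of the stretch measures something else, the place on the way. And where on the way does C2-O5 pass the midpoint of that change? C2-O5 reaches half of its change at 59% of the stretch of the path in which the bonds change.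

A sceptic checks the bond once more. What length and bond order does C2-O5 show further along the stretch? 73% of the way along the stretch of the path in which the bonds change, the electronic energy at B3LYP-D3(BJ)/def2-SVP in the gas phase lies 2.5 kcal/mol above the minimum at the reactant end of the path; C2-O5 measures 1.74 Å (bond order 0.65). At 73% of that stretch the path is not yet at its end: the energy there lies 9.8 kcal/mol above the minimum at the product end of the path. For the whole step, the calculation finds a reaction energy of -7.3 kcal/mol in electronic energy between the minima at the two ends of the path at B3LYP-D3(BJ)/def2-SVP in the gas phase.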